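The bonds to be made and broken are named by the atom labels of the reaction as drawn: `[CH:5]#[N+:1][NH-:2].CN(C)C(=O)[C:4](C)=[CH2:3]>>CN(C)C(=O)[C@@:4]1(C)[NH:2][N:1]=[CH:5][CH2:3]1`. The step drawn here, read from left to right, is a 1,3-dipolar cycloaddition of a nitrile imine to an alkene.

Two bonds have to be made, C5-C3 and N2-C4. No bond is drawn as breaking outright. C5-N1, drawn triple in the starting material, is drawn double in the product, and C3-C4 drops to a single bond.

The nitrile imine `[CH:5]#[N+:1][NH-:2]` is a chain of three heavy atoms that carries nothing beyond two hydrogens. C5 stands at one end, bears one hydrogen and is triply bonded to N1. N1 sits in the middle and has the formal positive charge. N2 stands at the other end, singly bonded to N1, and has the formal negative charge and the second hydrogen.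

The alkene `[CH2:3]=[C:4](C)C(=O)N(C)C` has two very different ends. C3 is a methylene end with two hydrogens. C4 has no hydrogen: it bears a methyl group and the carbonyl carbon of the dimethylamide group.

As drawn, the carbon end of the chain joins the methylene end of the alkene, and the nitrogen end joins the substituted carbon. At the saddle point the reacting atoms form a ring of five atoms.

What is new in the product is a neutral five-membered ring that holds the two nitrogens side by side. C4 in that ring is a stereocentre, bearing the methyl group, the dimethylamide group, N2 and C3.

Barriers from the separated molecules, in electronic energy, in the gas phase, on geometries optimised at B3LYP-D3(BJ)/def2-SVP. This step's barrier is 2.4 kcal/mol at B3LYP-D3(BJ)/def2-SVP and 6.9 kcal/mol at ωB97M-V/def2-TZVP: it moves by +4.5 kcal/mol. Over 173 steps of the class, computed alike, that change has a median of +3.7 kcal/mol; its middle eight tenths run from +3.0 kcal/mol to +5.3 kcal/mol: this step lies inside that span. What to allow for on a next step of this class computed alike: 1.6 kcal/mol around the barrier at B3LYP-D3(BJ)/def2-SVP with the class's median added, as in eight of ten or more of these steps. Held against this step: the sum, 6.1 kcal/mol, lies 0.8 kcal/mol from the barrier at ωB97M-V/def2-TZVP, 6.9 kcal/mol: inside the allowance.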